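`CCOC(=O)C[c:9]1[n:2][n:7][n:4](C)[n:3]1`

Let us look at the board and stay with the drawing for a while. The ring on the left has five atoms. Its one carbon, C9, carries a methylene group, and that methylene leads on to the ethyl ester. N4 carries a methyl group, while N2, N7 and N3 carry no substituent. Here is the step as drawn: `CCOC(=O)C[c:9]1[n:2][n:7][n:4](C)[n:3]1>>CCOC(=O)C[C:9]#[N+:3][N-:4]C.[N:2]#[N:7]`. The step drawn here, read from left to right, is a loss of dinitrogen from a 2,5-disubstituted tetrazole to a nitrile imine. Reading across the arrow, we see two bonds break, C9-N2 and N4-N7. N2 and N7 leave as dinitrogen. On the other product, C9 is triply bound to N3, which has a formal positive charge, and N4 has a formal negative charge beside its methyl group.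

What should this cost? The forecaster pictured both breaking bonds stretching at once. The forecaster expected the methyl group on N4 to help the nitrile imine slightly. It expected the methylene to insulate the ester from the ring. The forecaster reasoned that the barrier would have to pay for the aromatic ring and for two broken bonds ahead of any gain from dinitrogen. The forecaster reasoned that the release of dinitrogen would help strongly, but that the high-energy nitrile imine and the aromatic starting ring would weigh against it. It expected the step to stay uphill in electronic energy.

Now we want energies, and we fix what they mean. Energies are given in electronic energy at ωB97M-V/def2-TZVP//B3LYP-D3(BJ)/def2-SVP in the gas phase, unless something else is named, and a barrier is counted from the reactant at its lowest located minimum.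

So how high is the saddle point? The calculation arrives at a barrier of 52.2 kcal/mol in electronic energy above the reactant at its lowest located minimum at ωB97M-V/def2-TZVP//B3LYP-D3(BJ)/def2-SVP in the gas phase. The blind forecast of 43.0 kcal/mol for the barrier in electronic energy above the reactant at its lowest located minimum at ωB97M-V/def2-TZVP//B3LYP-D3(BJ)/def2-SVP in the gas phase came out 9.2 kcal/mol too low.

Where else can the count begin? The path itself offers a barrier of 51.8 kcal/mol in electronic energy above the minimum at the reactant end of the path at ωB97M-V/def2-TZVP//B3LYP-D3(BJ)/def2-SVP in the gas phase.

Next we hold the geometries fixed and change the level of theory. The barrier in electronic energy above the reactant at its lowest located minimum in the gas phase, always with the saddle point and the minima on both sides as optimised at B3LYP-D3(BJ)/def2-SVP, comes to 44.7 kcal/mol at B3LYP-D3(BJ)/def2-SVP, 53.6 kcal/mol at M06-2X/6-31G(d), 51.9 kcal/mol at M06-2X/def2-TZVP, 51.5 kcal/mol at PBE0-D3(BJ)/def2-TZVP and 52.2 kcal/mol at ωB97M-V/def2-TZVP. We then write each shift on the board, one line at a time. Set against B3LYP-D3(BJ)/def2-SVP, M06-2X/6-31G(d)//B3LYP-D3(BJ)/def2-SVP raises the barrier, counted from the reactant at its lowest located minimum, by 9.0 kcal/mol, both in electronic energy in the gas phase. On the second line, set against B3LYP-D3(BJ)/def2-SVP, M06-2X/def2-TZVP//B3LYP-D3(BJ)/def2-SVP raises the barrier, counted from the reactant at its lowest located minimum, by 7.2 kcal/mol, both in electronic energy in the gas phase. And on the third line, set against B3LYP-D3(BJ)/def2-SVP, PBE0-D3(BJ)/def2-TZVP//B3LYP-D3(BJ)/def2-SVP raises the barrier, counted from the reactant at its lowest located minimum, by 6.8 kcal/mol, both in electronic energy in the gas phase.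

Where does the step lead? The step carries a reaction energy in electronic energy between the minima at the two ends of the path at ωB97M-V/def2-TZVP//B3LYP-D3(BJ)/def2-SVP in the gas phase that comes to 25.6 kcal/mol. The same path has a reaction energy in electronic energy between the minima at the two ends of the path at B3LYP-D3(BJ)/def2-SVP in the gas phase that comes to 23.5 kcal/mol. The separated molecules have a reaction energy in electronic energy between the separate, relaxed molecules of the two sides at ωB97M-V/def2-TZVP//B3LYP-D3(BJ)/def2-SVP in the gas phase that comes to 28.1 kcal/mol. The blind forecast of 18.0 kcal/mol for the reaction energy in electronic energy between the separate, relaxed molecules of the two sides at ωB97M-V/def2-TZVP//B3LYP-D3(BJ)/def2-SVP in the gas phase came out 10.1 kcal/mol too low.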